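`C=CC[N:5]=[N+:7]=[N-:3].FC(F)(F)C[C:9]#[CH:1]`

Two new bonds have to be made here, N5-C9 and N3-C1, and you can find both in the reaction as drawn: `C=CC[N:5]=[N+:7]=[N-:3].FC(F)(F)C[C:9]#[CH:1]>>C=CC[n:5]1[n:7][n:3][cH:1][c:9]1CC(F)(F)F`. The step drawn here, read from left to right, is a 1,3-dipolar cycloaddition of an azide to an alkyne. Nothing is drawn as broken outright: N7 stays bonded to N3 and C9 stays bonded to C1, so no atom comes away from its partner.

Start on the left. The first molecule holds a chain of three nitrogens, N5, N7 and N3. N5 carries the allyl group, N7 has the formal positive charge and N3 has the formal negative charge. Now take the second molecule. C9 and C1 are joined by a triple bond. C1 carries a hydrogen, and C9 carries a methylene group that leads on to the trifluoromethyl group.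

Now read the right-hand side with care. N5 is bonded to C9 and N3 is bonded to C1, with the allyl group still on N5 and the methylene group still on C9. The product holds a ring of five atoms.

You now have every atom in view, and from here you follow the path from the reactant end towards the product end. Two conventions come with it. What follows is electronic energy at B3LYP-D3(BJ)/def2-SVP in the gas phase, with each barrier counted from the complex of the two partners, wherever nothing else is named. The bond orders are of Wiberg's kind, in the IAO basis. In the calculation, the path runs in one stage.

Keep your eye on N5 and C9 on one side and on N3 and C1 on the other, the atoms that carry the two forming bonds. Take N5-C9 and N3-C1 at a point on the climb. 24% into the stretch of the path in which the bonds change, the electronic energy at B3LYP-D3(BJ)/def2-SVP in the gas phase stands at 17.7 kcal/mol above the complex of the two partners; N5-C9 is 2.25 Å long (bond order 0.20), N3-C1 is 2.23 Å long (0.24).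

Where does the transition state lie? The transition state lies at 30% of the stretch of the path in which the bonds change.

How high is that transition state? The calculation puts the climb at an 18.2 kcal/mol barrier above the complex of the two partners, in electronic energy at B3LYP-D3(BJ)/def2-SVP in the gas phase. Another figure for that climb is a 22.5 kcal/mol barrier above the complex of the two partners, in electronic energy at ωB97M-V/def2-TZVP//B3LYP-D3(BJ)/def2-SVP in the gas phase.

How far have the forming bonds come at that transition state? Early or late is judged here by the bond orders: on average the two forming bonds have come 22% of their way at the transition state (early under 40%, late over 60%), which makes it early; the place on the way, in per cent of the stretch, is a second measure.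

Now turn back to N5-C9 and N3-C1 at the next point you need. 50% into the stretch of the path in which the bonds change, the electronic energy at B3LYP-D3(BJ)/def2-SVP in the gas phase stands at 11.0 kcal/mol above the complex of the two partners; N5-C9 is 2.00 Å long (bond order 0.53), N3-C1 is 1.91 Å long (0.64). From the point at 50% of that stretch the energy has 81.6 kcal/mol yet to fall to the minimum at the product end of the path. For the step as drawn, the calculation gives a reaction energy that comes to -70.6 kcal/mol between the minima at the two ends of the path, in electronic energy at B3LYP-D3(BJ)/def2-SVP in the gas phase.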